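On the board we have `c1(/C=C/C(=O)Nc2ccccc2N)ccc(cc1)[C@@H]1[C@H](C[N:9](C1)C(CO)(C)C)C(Nc1ccc(cc1)Cl)=O.CNC(=O)[CH2:2][Cl:4]>>CNC(=O)[CH2:2][N@@+:9]1(C(C)(C)CO)C[C@H](C(=O)Nc2ccc(Cl)cc2)[C@@H](c2ccc(/C=C/C(=O)Nc3ccccc3N)cc2)C1.[Cl-:4]`. Let us look first at what sits on the reacting atoms. In the substrate, N9 is a ring nitrogen with three carbon neighbours, and it carries no hydrogen. Two of those neighbours are ring methylene groups; the third is a carbon bearing two methyl groups and a hydroxymethyl group. In the chloroacetamide, C2 is a methylene carbon, and its neighbours are two hydrogens, Cl4 and the carbonyl carbon of the amide group. The step is a substitution of halide by a tertiary amine. Comparing the two sides of the arrow, N9-C2 forms and C2-Cl4 breaks, N9 bears a formal positive charge in the product, and the chlorine stands alone as chloride.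

That gives us two bonds to watch, so let us lay the pictures side by side. How long is each bond at the transition state? The optimised structures give a C2-Cl4 length of 1.79 Å in the path's first minimum. Beside it we set N9-C2 at 2.03 Å and C2-Cl4 at 2.36 Å in the transition state. What angle do the three atoms make in that same picture? We find N9-C2-Cl4 at 169° in the transition structure. The new bond comes to N9-C2 measuring 1.53 Å at the product end.

A note on terms: GFN2-xTB yielded both the charges and the Wiberg bond orders. How far has each bond changed at the transition state? The computed structure shows a bond order of 0.40 for N9-C2 in the transition state beside a bond order of 0.45 for C2-Cl4. Which of the two molecules gives up charge there? The substrate has given up charge at the transition state, and the chloroacetamide has taken up charge at the saddle point.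

One question remains: how high is this saddle point? Both energies and geometries were produced by a neural network potential, OrbMol v2. Here, numbers mean gas-phase free energy (low modes treated after Grimme, 1 atm and 298 K), measured from the complex of both partners, unless noted. For this step the calculation returns a barrier of 34.8 kcal/mol. A single initial conformer stands behind the barrier. The potential stands in for ωB97M-V with def2-TZVPD.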